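Two bonds are at stake in `C[C:8](C)=[O+:5][CH2:9][CH2:6][C:7](C(F)(F)F)=[CH2:2]>>C[C:8](C)([CH2:2][C:7](C(F)(F)F)=[CH2:6])[O+:5]=[CH2:9]`. C8-C2 forms. C9-C6 breaks. On the left, C8 carries two methyl groups and a double bond to the positively charged O5. A chain runs from O5 through C9 and C6 to C7, which bears the trifluoromethyl group and a double bond to the methylene end C2. Along that chain, O5-C9 rises to a double bond and C8-O5 drops to a single bond. Further along, C6-C7 rises to a double bond and C7-C2 drops to a single bond. The formal positive charge stands on O5 on both sides.

As drawn, from left to right, this step is a gas-phase 2-oxonia-Cope rearrangement of an isolated homoallyl oxocarbenium ion.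

What shape do the reacting atoms take while these bonds change? At the saddle point, C8, O5, C9, C6, C7 and C2 form a ring of six atoms, in a chair shape. That saddle point and the minima on both sides were optimised at B3LYP-D3(BJ)/def2-SVP, and each other level here is a single point on those geometries.

Two questions stay open. How high is the barrier at each level? And by how much does each single point differ from the level of the geometry?

The level is B3LYP-D3(BJ)/def2-SVP in the gas phase and the energies are given in electronic energy, unless something else is named; a barrier is counted from the reactant at its lowest located minimum. At the level of the geometry, the step meets a barrier in electronic energy above the reactant at its lowest located minimum at B3LYP-D3(BJ)/def2-SVP in the gas phase that comes to 21.8 kcal/mol. The second level gives a barrier in electronic energy above the reactant at its lowest located minimum at PBE0-D3(BJ)/def2-SVP//B3LYP-D3(BJ)/def2-SVP in the gas phase that comes to 19.4 kcal/mol. The third level comes out with a barrier in electronic energy above the reactant at its lowest located minimum at ωB97X-D/6-311+G(d,p)//B3LYP-D3(BJ)/def2-SVP in the gas phase that comes to 22.5 kcal/mol.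

What lies at the other end of the step, with the product set against the reactant? Here the level of the geometry has a reaction energy of 20.0 kcal/mol in electronic energy between the separate, relaxed molecules of the two sides at B3LYP-D3(BJ)/def2-SVP in the gas phase. The second level has a reaction energy of 20.9 kcal/mol in electronic energy between the separate, relaxed molecules of the two sides at PBE0-D3(BJ)/def2-SVP//B3LYP-D3(BJ)/def2-SVP in the gas phase. The third level has a reaction energy of 19.5 kcal/mol in electronic energy between the separate, relaxed molecules of the two sides at ωB97X-D/6-311+G(d,p)//B3LYP-D3(BJ)/def2-SVP in the gas phase.

That leaves the second question, taken in the same order of levels. Here, going from B3LYP-D3(BJ)/def2-SVP to PBE0-D3(BJ)/def2-SVP//B3LYP-D3(BJ)/def2-SVP, in electronic energy in the gas phase, lowers the barrier, counted from the reactant at its lowest located minimum, by 2.3 kcal/mol. Then, going from B3LYP-D3(BJ)/def2-SVP to ωB97X-D/6-311+G(d,p)//B3LYP-D3(BJ)/def2-SVP, in electronic energy in the gas phase, moves the barrier, counted from the reactant at its lowest located minimum, by 0.7 kcal/mol, which counts as about the same.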